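I start with the drawing: `C[N+:1]([B-:6](Cl)(Cl)[CH2:8][CH:2]=[CH2:5])=[CH2:9]>>C[N:1]([B:6](Cl)Cl)[CH2:9][CH2:5][CH:2]=[CH2:8]`. N1 carries a methyl group, a bond to B6 and a double bond to the methylene carbon C9. B6 carries two chlorines and the allyl group, attached through C8. C8 is joined to C2, and C2 is double-bonded to the methylene end C5. The formal plus charge sits on N1, the formal minus on B6.

The step drawn here, read from left to right, is a transfer of the allyl group from boron to the imine carbon within the adduct of an allylborane with an imine, over a ring of six, giving an aminoborane.

Now the bookkeeping. C5-C9 forms. C8-B6 breaks. C2-C8 rises to a double bond. C5-C2 drops to a single bond. N1-C9 drops to a single bond. The ring runs through N1, B6, C8, C2, C5 and C9. At the saddle point the calculation has these six atoms in a boat.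

What is open? How long are the two bonds at the saddle point? How far has each come? How high is the climb, and where does the step end?

I take the geometry. The optimised saddle point has C5-C9 at 2.05 Å and C8-B6 at 1.90 Å at the transition state. For scale I take C8-B6 measuring 1.63 Å at the reactant end of the path and C5-C9 measuring 1.54 Å at the product end of the path.

Progress needs bond orders. By bond order is meant the Wiberg bond order in the IAO basis, by charge the IAO charge, at B3LYP-D3(BJ)/def2-SVP. C5-C9 stands at 49% of its change in bond order at the transition state, and C8-B6 stands at 36% of its change in bond order. The two forming and breaking bonds have made 43% of their change in bond order on average.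

What about the bonds in the rest of the ring? At the saddle point I find C2-C8 with a bond order of 1.35, C5-C2 with a bond order of 1.43 and N1-C9 with a bond order of 1.35. The bond between B6 and N1 is drawn single on both sides. The calculation gives B6-N1 with a bond order of 0.96.

What happens to the charge on C9, the carbon that takes the new bond? I read C9 with a charge of -0.05 e at the reactant end of the path, next to C9 with a charge of -0.10 e at the transition state.

Does the motion across the saddle involve both bonds? The saddle point has a single imaginary frequency of 468i cm-1. Of the stretching of the two forming and breaking bonds in the imaginary mode, C5-C9 makes up 59%.

Where does this point lie between the two ends? This is a central transition state, and the path runs in one stage.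

Now the energy. Unless something else is named, an energy here is an electronic energy at ωB97M-V/def2-TZVP on geometries from B3LYP-D3(BJ)/def2-SVP in the gas phase and a barrier is counted from the minimum at the reactant end of the path. The climb comes out as a barrier of 16.2 kcal/mol above the minimum at the reactant end of the path, in electronic energy at ωB97M-V/def2-TZVP//B3LYP-D3(BJ)/def2-SVP in the gas phase.

And the end of the step? The calculation has a reaction energy that comes to -21.9 kcal/mol between the minima at the two ends of the path, in electronic energy at ωB97M-V/def2-TZVP//B3LYP-D3(BJ)/def2-SVP in the gas phase.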